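On seeing `O=C[CH:5]=[C:4]=[CH:2][CH:9]=O` and `[CH:2]#[C:4][CH:5](C=O)[CH:9]=O` side by side, the forecaster thought of a formyl group walking from one end of an allene to the other. That much can be read off the drawings. The aldehyde carbon C9 sits on C2 in the starting material and on C5 in the product. C9-C2 breaks and C9-C5 forms. C4 is the middle carbon of the allene, and in the product it is joined to C2 by a triple bond and to C5 by a single bond, while C5 carries both aldehyde groups. The labelled reaction is `O=C[CH:5]=[C:4]=[CH:2][CH:9]=O>>O=C[CH:5]([C:4]#[CH:2])[CH:9]=O`.

The forecaster reasoned that such a shift should have no easy path. It pictured C9 having to keep hold of C2 and C5 at once while the double bonds rearrange. Both contacts were expected to be stretched beyond a normal single bond, with the breaking one guessed to be the shorter of the two. The forecaster thought that the carbonyl of the migrating group could help somewhat. It also argued that losing the link between the two aldehydes through the cumulated double bonds should keep the barrier high, in the range it associated with a forbidden-like shift of a carbon group, but it was mistaken about that link: an allene's two π bonds are orthogonal, so each aldehyde is conjugated only with its own C=C. On the energy balance, the forecaster judged the two isomers to be roughly level, so it expected a transition state near the middle of the path.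

Now to the computed geometry. At the saddle point the reacting atoms C9, C2, C4 and C5 form a ring of four atoms. The bond that is being made starts the comparison: the optimised structure has C9-C5 at 2.15 Å at the transition state, against C9-C5 at 1.54 Å at the product end of the path. The blind forecast of 2.20 Å for C9-C5 at the transition state is 0.05 Å longer than the calculated value and counts as a hit. The bond that is being given up stands in the starting material as C9-C2 at 1.49 Å at the reactant end of the path, and the saddle point shows C9-C2 at 2.12 Å at the transition state. For this second distance, the forecast of 2.05 Å for C9-C2 is 0.07 Å shorter than the calculated value and counts as a hit.

Distances tell only part of how things stand, and bond orders tell the rest. A word on terms: by bond order is meant the Wiberg bond order in the IAO basis, by charge the IAO charge, at B3LYP-D3(BJ)/def2-SVP. The migrating carbon is tied to its two partners by a bond order of 0.33 for C9-C5 at the transition state and a bond order of 0.32 for C9-C2. Along the carbon backbone the calculation finds a bond order of 2.32 for C2-C4 and a bond order of 1.25 for C5-C4. Put as progress, C9-C5 has made 34% of its change in bond order, and C9-C2 has made 71% of its change in bond order. C9-C2 is further along than C9-C5 at the transition state. Averaged, the two forming and breaking bonds have made 52% of their change in bond order on average at the transition state. On where the saddle point lies along the way, the blind forecast that the transition state would be central holds: this is a central transition state. Along the path the bonds change in one stage.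

What remains is the cost in energy. As a convention, energies are given in electronic energy at ωB97M-V/def2-TZVP//B3LYP-D3(BJ)/def2-SVP in the gas phase, unless something else is named, and a barrier is counted from the minimum at the reactant end of the path. The product side comes first, with a reaction energy in electronic energy between the minima at the two ends of the path at ωB97M-V/def2-TZVP//B3LYP-D3(BJ)/def2-SVP in the gas phase that comes to 9.9 kcal/mol. At this level of theory the product lies higher than the forecaster's guess of roughly level isomers would put it. The climb to the four-membered saddle point comes out as a barrier in electronic energy above the minimum at the reactant end of the path at ωB97M-V/def2-TZVP//B3LYP-D3(BJ)/def2-SVP in the gas phase that comes to 59.9 kcal/mol. The blind forecast of 45.0 kcal/mol for the barrier in electronic energy above the minimum at the reactant end of the path at ωB97M-V/def2-TZVP//B3LYP-D3(BJ)/def2-SVP in the gas phase lies 14.9 kcal/mol under the calculated value.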